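The bonds at stake can be read off the drawing, `COC(=O)[c:1]1[cH:11][cH:5][c:3]([O:2][CH2:8]/[CH:4]=[CH:10]/C)[cH:7][cH:6]1>>COC(=O)[C:1]1=[CH:11][C@@H:5]([C@H:10](C)[CH:4]=[CH2:8])[C:3](=[O:2])[CH:7]=[CH:6]1`: C5-C10 forms and O2-C8 breaks. What else does the drawn product demand? C3-O2 rises to a double bond, C8-C4 rises to a double bond, and C4-C10 drops to a single bond. In the product, C5 carries a hydrogen and the new side chain, C3 is a carbonyl carbon, and the ester group stays on C1. The methyl group stays on C10, and that carbon is now joined to the ring at C5.

As drawn, from left to right, this step is a Claisen-type [3,3]-sigmatropic rearrangement of an allyl vinyl or allyl aryl ether, sulfide or amine.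

What shape does the saddle point take in the calculation? Its geometry was found at B3LYP-D3(BJ)/def2-SVP, and the minima on both sides were optimised at the same level. At the saddle point, C5, C3, O2, C8, C4 and C10 form a six-membered ring, a chair. Each further level named below is a single point on those same geometries.

Two things have to be known next. How high does that saddle point stand, and where does the product lie against the reactant? Then a sceptic has a further question: how far does each number differ from level to level?

The setting, unless another is named: electronic energy, B3LYP-D3(BJ)/def2-SVP, the gas phase, with a barrier measured from the reactant at its lowest located minimum. The optimised structures give a barrier that comes to 34.3 kcal/mol above the reactant at its lowest located minimum, in electronic energy at B3LYP-D3(BJ)/def2-SVP in the gas phase. For the two ends of the path, the calculation has a 14.8 kcal/mol reaction energy between the reactant and the product, each at its lowest located minimum, in electronic energy at B3LYP-D3(BJ)/def2-SVP in the gas phase.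

What happens to these numbers when the basis set alone is changed? The single points come to a barrier that comes to 32.3 kcal/mol above the reactant at its lowest located minimum, in electronic energy at B3LYP-D3(BJ)/def2-TZVP//B3LYP-D3(BJ)/def2-SVP in the gas phase. The two ends of the path receive a 14.2 kcal/mol reaction energy between the reactant and the product, each at its lowest located minimum, in electronic energy at B3LYP-D3(BJ)/def2-TZVP//B3LYP-D3(BJ)/def2-SVP in the gas phase. What is the shift in the barrier? With B3LYP-D3(BJ)/def2-SVP as the reference, B3LYP-D3(BJ)/def2-TZVP//B3LYP-D3(BJ)/def2-SVP gives a barrier, counted from the reactant at its lowest located minimum, that is 2.0 kcal/mol lower, in electronic energy in the gas phase.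

And with another functional and another basis set at once? The saddle point then shows a barrier that comes to 38.4 kcal/mol above the reactant at its lowest located minimum, in electronic energy at ωB97X-D/6-311+G(d,p)//B3LYP-D3(BJ)/def2-SVP in the gas phase. For the two ends, the same single points yield an 11.0 kcal/mol reaction energy between the reactant and the product, each at its lowest located minimum, in electronic energy at ωB97X-D/6-311+G(d,p)//B3LYP-D3(BJ)/def2-SVP in the gas phase. What is the shift this time? With B3LYP-D3(BJ)/def2-SVP as the reference, ωB97X-D/6-311+G(d,p)//B3LYP-D3(BJ)/def2-SVP gives a barrier, counted from the reactant at its lowest located minimum, that is 4.1 kcal/mol higher, in electronic energy in the gas phase.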